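`N[O:7][CH3:6].C[C:5](C)=[CH:2]O`

Two bonds to make, C6-C2 and O7-C5, and one to break, C6-O7: that is what has to happen in `N[O:7][CH3:6].C[C:5](C)=[CH:2]O>>C[C:5](C)([O:7]N)[C@H:2](O)[CH3:6]`. The class of this step gathers steps that start from two molecules, drawn from a public data set and recomputed alike, in each of which, as here, a carbon-carbon bond forms, a carbon-oxygen bond forms, a carbon-oxygen bond breaks and a carbon-carbon double bond becomes a single bond. In the steps of one class the same bonds change and the same ones share an atom; the members have at most 10 non-hydrogen atoms.

Take the two molecules in turn. What is the left-hand one? It is methoxyamine, `[CH3:6][O:7]N`: the methyl carbon C6 sits on O7, and O7 carries an amino group on its other side. And the right-hand one? You are looking at an enol, `C[C:5](C)=[CH:2]O`, with its double bond between C5 and C2. What sits at the ends of that double bond? C5 bears two methyl groups, and C2 bears a hydroxyl group and one hydrogen. Now trace the atoms through the step. C6-O7 breaks. C6 lands on C2, where the new bond C6-C2 forms, and O7 lands on C5, where the new bond O7-C5 forms. C5-C2 drops to a single bond. What do the reacting atoms look like at the saddle point? There C6, O7, C5 and C2 form a ring of four atoms. And what do you hold at the end? You hold `[CH3:6][C@@H:2](O)[C:5](C)(C)[O:7]N`: C2 now bears a methyl group beside its hydroxyl group and hydrogen, and C5 bears an aminooxy group beside its two methyl groups.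

Electronic energies in the gas phase, barriers from the separated molecules; both levels on geometries from B3LYP-D3(BJ)/def2-SVP. From M06-2X/def2-TZVP to ωB97M-V/def2-TZVP this step's barrier goes from 81.0 kcal/mol to 77.9 kcal/mol: by -3.1 kcal/mol. Eight of ten of the 179 steps of its class computed alike show a move between -4.1 kcal/mol and -1.7 kcal/mol, with a median of -2.8 kcal/mol: this step lies inside that span. The barrier at M06-2X/def2-TZVP with the class's median added came within 1.3 kcal/mol of the barrier at ωB97M-V/def2-TZVP in eight of ten or more of these steps: allow for as much on a next step of the class. If nothing is added, this step's barrier at M06-2X/def2-TZVP is 3.1 kcal/mol off the one at ωB97M-V/def2-TZVP; the sum with the median, 78.2 kcal/mol, is 0.3 kcal/mol off, within the allowance. The 179 steps counted include this step.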